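Which bonds change in this step, what does each reacting atom bear at its end, and how high is its barrier?

The azine `C[c:3]1[n:6][n:11][cH:9][n:4][n:10]1` is a six-membered ring of two carbons and four nitrogens. C3 carries a methyl group and C9 carries a hydrogen, while the four ring nitrogens carry no substituent. C3 and C9 are separated by two nitrogens on each path round the ring: N6 and N11 on one path, N10 and N4 on the other. The alkene `CS[CH:8]=[CH2:7]` has a methylthio group and a hydrogen on C8, and two hydrogens on its methylene end, C7. The step as drawn is `C[c:3]1[n:6][n:11][cH:9][n:4][n:10]1.CS[CH:8]=[CH2:7]>>CS[C@H:8]1[C@:3]2(C)[N:6]=[N:11][C@@H:9]([N:4]=[N:10]2)[CH2:7]1`.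

The step drawn here, read from left to right, is a Diels-Alder reaction of an azine with an alkene.

The reacting atoms of the azine are the ring carbons C3 and C9, and those of the alkene are C8 and C7. Two bonds form. C3-C8 is a new bond between the methyl-bearing ring carbon and the sulfur-bearing alkene carbon. C9-C7 is a new bond between the ring carbon that carries hydrogen and the methylene end. C8-C7 drops to a single bond. Each of C3-N6, C3-N10, N4-C9 and N11-C9 drops to a single bond. N6-N11 rises to a double bond, and N10-N4 rises to a double bond.

The product `CS[C@@H:8]1[CH2:7][C@H:9]2[N:11]=[N:6][C@:3]1(C)[N:10]=[N:4]2` is bicyclic. C3 and C9 are its bridgeheads, linked by three bridges of two atoms each: C8 with C7, N6 with N11, and N10 with N4. C3 now bears the methyl group, two nitrogens and C8. C9 bears its hydrogen, two nitrogens and C7. C8 bears the methylthio group, a hydrogen, C3 and C7, and C7 bears two hydrogens, C8 and C9.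

In this class two molecules meet at the saddle point; level, geometries and harmonic frequencies: B3LYP-D3(BJ)/def2-SVP, gas phase; both barriers count from the separated molecules.

Added here is the change in zero-point energy, the energy that a molecule's vibrations keep even at absolute zero.

8.7 kcal/mol in electronic energy, 10.7 kcal/mol with zero-point energy: a correction of +2.0 kcal/mol.

Four in five of 223 counted reactions of the class show a correction from +1.5 kcal/mol to +2.1 kcal/mol, median +1.8 kcal/mol.

Among these reactions a correction of +1.8 kcal/mol brought the electronic barrier to the one with zero-point energy, within a margin of 0.3 kcal/mol, in at least four cases in five.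

This reaction's own sum, 10.5 kcal/mol, misses the computed 10.7 kcal/mol by 0.2 kcal/mol: inside the margin.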